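The opening look at the structures falls on `CN(C)C(=O)C[S:4]C.C[C:3](=[O:6])[O:1][OH:8]>>CN(C)C(=O)C[S@:4](C)=[O:8].C[C:3]([OH:6])=[O:1]`. The forecaster pictured S4 as the nucleophile and the peroxide oxygen O8 as the atom under attack. The forecaster reasoned that S4 would push into the antibonding orbital of the weak O8-O1 link. The forecaster thought the peroxy acid should hand over O8 easily because the departing oxygen would be neutralised at once by the proton. The forecaster argued that the amide carbonyl one carbon away from the methylene would withdraw electrons and make the sulfur a weaker nucleophile than that of a simple dialkyl sulfide. That effect should raise the barrier a little. The acetyl group was thought to bring no special activation. The forecaster inferred one definite figure for the barrier above the complex of the two molecules. The forecaster expected a strongly exothermic step. The forecaster reasoned that such a step should pass through an early transition state. O8-O1 should be stretched only in part at that point, and S4-O8 should still be long. H8 was expected to stay mostly on O8, and the distance H8-O6 should also still be long. The forecaster guessed one length each for O8-O1 and H8-O6 and judged the transition state early.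

As drawn, from left to right, this step is an oxidation of a sulfide or thiophene at sulfur by a peracid. The barrier is computed for the neutral sulfide and the neutral peracid in the gas phase, so it gives no rate, and this step alone does not show how a sulfide compares with its sulfoxide. Partner A is `C[S:4]CC(=O)N(C)C`, which bears S4, and partner B is `C[C:3](=[O:6])[O:1][OH:8]`, which bears O1, C3, O6, O8 and H8. S4 carries a methyl group and a methylene group, and that methylene is joined to the carbonyl carbon of the dimethylamide group. In partner B, C3 carries a methyl group, O6 is double-bonded to C3, O1 joins C3 to O8, and H8 is bonded to O8. As drawn, S4-O8 and H8-O6 form, while O8-H8 and O8-O1 break. On the product side, C3 then bears O6 as a hydroxyl oxygen and O1 as its carbonyl oxygen.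

The frontier orbitals of the separate molecules open the calculated part of the story. The orbital ladder holds the HOMO of partner A at -6.0 eV at B3LYP-D3(BJ)/def2-SVP and the LUMO of partner B at -0.4 eV at B3LYP-D3(BJ)/def2-SVP. The gap from the HOMO of partner A to the LUMO of partner B at B3LYP-D3(BJ)/def2-SVP, 5.6 eV, is smaller than the gap from the HOMO of partner B to the LUMO of partner A at B3LYP-D3(BJ)/def2-SVP, 7.9 eV.

The saddle point on this path has a single imaginary frequency of 296i cm-1. The path has a single stage. The geometry starts with the peroxide link, where the optimised structures have O8-O1 measuring 1.43 Å at the reactant end of the path and O8-O1 measuring 1.80 Å at the transition state. The forecast of 1.82 Å for O8-O1 proved 0.02 Å too long, which counts as a hit. H8 is the atom in transit, and its bond to O8 shows O8-H8 measuring 1.00 Å at the reactant end of the path and O8-H8 measuring 1.00 Å at the transition state. Across the gap to O6, the saddle point has H8-O6 measuring 1.71 Å. The forecast of 1.55 Å for H8-O6 proved 0.16 Å too short. The sulfur end of the step shows S4-O8 measuring 2.20 Å, and the finished bond appears as S4-O8 measuring 1.53 Å at the product end of the path.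

By bond order is meant the Wiberg bond order in the IAO basis, by charge the IAO charge, at B3LYP-D3(BJ)/def2-SVP. How far has each bond come at the saddle point? The two bonds between heavy atoms show an S4-O8 bond order of 0.41 at the transition state and an O8-O1 bond order of 0.53. The two bonds of the proton show an O8-H8 bond order of 0.73 and an H8-O6 bond order of 0.12. Scaled to the whole change, S4-O8 stands at 34% of its change in bond order, and O8-O1 stands at 45% of its change in bond order. For the proton, O8-H8 stands at 3% of its change in bond order, and H8-O6 stands at 13% of its change in bond order. The four forming and breaking bonds have made 24% of their change in bond order on average. The blind forecast that the transition state would be early holds: the saddle point is early. As for the sequence, along the path O8-O1 changes before O8-H8, and along the path S4-O8 changes before H8-O6. Along the path H8-O6 and O8-H8 change together. The motion over the saddle point gives a second view of the same atoms: S4-O8 makes up 51% of the stretching of the four forming and breaking bonds in the imaginary mode, and O8-O1 makes up 46% of the stretching of the four forming and breaking bonds in the imaginary mode. The proton's bonds appear there too: H8-O6 makes up 3% of the stretching of the four forming and breaking bonds in the imaginary mode, and O8-H8 makes up 0% of the stretching of the four forming and breaking bonds in the imaginary mode. Inside the acid group, the calculation has an O1-C3 bond order of 1.28 at the transition state and a C3-O6 bond order of 1.62.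

Electron flow between the molecules is the next question. Partner A has given up 0.41 e of charge at the transition state, and partner B has taken up 0.41 e of charge at the transition state. The sulfur atom pairs S4 with a charge of 0.11 e at the reactant end of the path with S4 with a charge of 0.39 e at the transition state. On the acid side, the oxygen that departs from O8 pairs O1 with a charge of -0.16 e at the reactant end of the path with O1 with a charge of -0.35 e at the transition state.

Energies come last. The setting, unless another is named: free energy (low modes after Grimme, 1 atm), ωB97M-V/def2-TZVP//B3LYP-D3(BJ)/def2-SVP, the gas phase, with a barrier measured from the complex of the two partners. The price of reshaping the two molecules is the natural place to begin. The electronic distortion energy of partner A at B3LYP-D3(BJ)/def2-SVP in the gas phase, 1.8 kcal/mol, is smaller than that of partner B, 22.7 kcal/mol. Opposite that cost stands an electronic interaction energy of -22.7 kcal/mol between the two distorted partners at the transition state at B3LYP-D3(BJ)/def2-SVP in the gas phase. The balance of the whole step comes out as a -49.7 kcal/mol reaction energy at ωB97M-V/def2-TZVP//B3LYP-D3(BJ)/def2-SVP in the gas phase, in free energy (low modes after Grimme, 1 atm), between the minima at the two ends of the path. The climb itself remains. On the geometries optimised at B3LYP-D3(BJ)/def2-SVP, the saddle point's and those of the minima on both sides, the barrier in free energy (low modes after Grimme, 1 atm) above the complex of the two partners in the gas phase comes to 12.4 kcal/mol at B3LYP-D3(BJ)/def2-SVP, 24.3 kcal/mol at M06-2X/6-31G(d), 16.0 kcal/mol at PBE0-D3(BJ)/def2-SVP, 14.5 kcal/mol at PBE0-D3(BJ)/def2-TZVP and 20.6 kcal/mol at ωB97M-V/def2-TZVP. The blind forecast of 14.0 kcal/mol for the barrier in free energy (low modes after Grimme, 1 atm) above the complex of the two partners at ωB97M-V/def2-TZVP//B3LYP-D3(BJ)/def2-SVP in the gas phase proved 6.6 kcal/mol too low.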